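Start with the drawing, `C/[N+:3]([O-:6])=[CH:7]/c1cccc(Cl)c1.C/[CH:2]=[CH:4]/C=O>>C[N:3]1[O:6][C@@H:4](C=O)[C@H:2](C)[C@@H:7]1c1cccc(Cl)c1`, and ask which groups sit on the reacting atoms. C7 carries a chlorophenyl group and a hydrogen, and it is double-bonded to N3. N3 bears a positive formal charge, a methyl group and O6, which bears a negative formal charge. On the other partner, C2 carries a methyl group and C4 carries the formyl group.

Which bonds have to change? C7-C2 and O6-C4 are the two new bonds. C7-N3 drops to a single bond, and so does C2-C4. The product is a ring of five atoms: N3, O6, C4, C2 and C7. The step drawn here, read from left to right, is a 1,3-dipolar cycloaddition of a nitrone to an alkene. The transition state considered here is endo, with the formyl group s-cis to the reacting C2-C4 double bond.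

What could be argued before any number is known? The forecaster reasoned that the formyl group on C4 should speed the step. It expected the methyl group on C2 to raise the barrier. For the energy of the whole step, the forecaster reasoned that turning two pi bonds into two sigma bonds should release energy. It expected the lost conjugation between the nitrone and the aryl ring to temper that release.

A sceptic wants the convention settled next. Unless something else is named, an energy here is an electronic energy at ωB97M-V/def2-TZVP on geometries from B3LYP-D3(BJ)/def2-SVP in the gas phase and a barrier is counted from the separated molecules. The calculation arrives at a barrier that comes to 14.7 kcal/mol above the separated molecules, in electronic energy at ωB97M-V/def2-TZVP//B3LYP-D3(BJ)/def2-SVP in the gas phase. The blind forecast of 15.0 kcal/mol for the barrier in electronic energy above the separated molecules at ωB97M-V/def2-TZVP//B3LYP-D3(BJ)/def2-SVP in the gas phase proved 0.3 kcal/mol too high, which counts as a hit.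

From where, though, should the climb be counted? The two partners also form a complex, and that minimum yields a barrier that comes to 22.9 kcal/mol above the complex of the two partners, in electronic energy at ωB97M-V/def2-TZVP//B3LYP-D3(BJ)/def2-SVP in the gas phase. How far apart do the two starting points lie? Counted from the complex of the two partners the barrier in electronic energy at B3LYP-D3(BJ)/def2-SVP in the gas phase is 11.3 kcal/mol higher than counted from the separated molecules. The depth of the complex is no sharp number here: in a double-zeta basis close partners borrow each other's basis functions, and that lowers both the complex and the transition state by a few kcal/mol against the separated molecules.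

What happens to the barrier when the geometries stay fixed and only the method changes? On the geometries optimised at B3LYP-D3(BJ)/def2-SVP, the saddle point's and those of the minima on both sides, the barrier in electronic energy above the separated molecules in the gas phase comes to 8.8 kcal/mol at B3LYP-D3(BJ)/def2-SVP, 13.5 kcal/mol at M06-2X/6-311+G(d,p), 9.6 kcal/mol at ωB97X-D/def2-SVP, 16.6 kcal/mol at ωB97X-D/def2-TZVP and 14.7 kcal/mol at ωB97M-V/def2-TZVP. Each method can then be held against the reference in turn. With B3LYP-D3(BJ)/def2-SVP as the reference, ωB97X-D/def2-SVP//B3LYP-D3(BJ)/def2-SVP moves the barrier, counted from the separated molecules, by no more than 0.8 kcal/mol, in electronic energy in the gas phase: the two values count as about the same. Next, with B3LYP-D3(BJ)/def2-SVP as the reference, M06-2X/6-311+G(d,p)//B3LYP-D3(BJ)/def2-SVP gives a barrier, counted from the separated molecules, that is 4.7 kcal/mol higher, in electronic energy in the gas phase. Then, with B3LYP-D3(BJ)/def2-SVP as the reference, ωB97X-D/def2-TZVP//B3LYP-D3(BJ)/def2-SVP gives a barrier, counted from the separated molecules, that is 7.8 kcal/mol higher, in electronic energy in the gas phase.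

One question remains: where does the step lead? The calculation reaches a reaction energy that comes to -25.8 kcal/mol between the separate, relaxed molecules of the two sides, in electronic energy at ωB97M-V/def2-TZVP//B3LYP-D3(BJ)/def2-SVP in the gas phase. The blind forecast of -24.0 kcal/mol for the reaction energy in electronic energy between the separate, relaxed molecules of the two sides at ωB97M-V/def2-TZVP//B3LYP-D3(BJ)/def2-SVP in the gas phase proved 1.8 kcal/mol too high, which counts as a hit. The path itself has a reaction energy that comes to -16.7 kcal/mol between the minima at the two ends of the path, in electronic energy at ωB97M-V/def2-TZVP//B3LYP-D3(BJ)/def2-SVP in the gas phase. Its two ends also carry a reaction energy that comes to -6.7 kcal/mol between the minima at the two ends of the path, in electronic energy at B3LYP-D3(BJ)/def2-SVP in the gas phase.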